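Look at the reactant with me, `N[C:4]1=[C:1](N)C[C:8](=O)[O:5]1`. You see a ring of five atoms in which O5 joins C4 and C8. C4 carries an amino group and is doubly bonded to C1, which carries an amino group of its own. C8 is a carbonyl carbon, and a methylene group links it to C1. Now look at the product, `N[C:4](=[O:5])[C:1]1(N)C[C:8]1=O`. What has happened? O5 is no longer attached to C8, and C8 is attached to C1. So C8-O5 breaks and C8-C1 forms. In the drawing C4-O5 rises to a double bond, giving an amide carbonyl, and C4-C1 drops to a single bond. C1, the methylene carbon and C8 now make a ring of three atoms that keeps its carbonyl group on C8. At the saddle point the reacting atoms C1, C4, O5 and C8 form a ring of four atoms: the acyl carbon passes from oxygen to carbon.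

How high is the barrier for such a shift, and how does the number depend on the level named beside it? One convention comes before any energy: what follows is electronic energy at B3LYP-D3(BJ)/def2-SVP in the gas phase wherever nothing else is named, with each barrier counted from the minimum at the reactant end of the path. For the step itself the optimisation yields a barrier in electronic energy above the minimum at the reactant end of the path at B3LYP-D3(BJ)/def2-SVP in the gas phase that comes to 40.3 kcal/mol. Where does the product lie? The same geometries give a reaction energy of 20.8 kcal/mol in electronic energy between the minima at the two ends of the path at B3LYP-D3(BJ)/def2-SVP in the gas phase.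

Now go through the single points one by one. You find to begin with a barrier in electronic energy above the minimum at the reactant end of the path at B3LYP/def2-SVP//B3LYP-D3(BJ)/def2-SVP in the gas phase that comes to 40.6 kcal/mol. How do these two barriers stand to each other? At B3LYP-D3(BJ)/def2-SVP, in electronic energy, the D3(BJ) dispersion term moves the barrier, counted from the minimum at the reactant end of the path, by 0.3 kcal/mol, which counts as about the same.

Next come the two single points with the other basis set. The first of them yields a barrier in electronic energy above the minimum at the reactant end of the path at M06-2X/def2-TZVP//B3LYP-D3(BJ)/def2-SVP in the gas phase that comes to 44.1 kcal/mol, and beside it stands a reaction energy of 22.1 kcal/mol in electronic energy between the minima at the two ends of the path at M06-2X/def2-TZVP//B3LYP-D3(BJ)/def2-SVP in the gas phase. Against the geometry's own level, in electronic energy in the gas phase, the change from B3LYP-D3(BJ)/def2-SVP to M06-2X/def2-TZVP//B3LYP-D3(BJ)/def2-SVP raises the barrier, counted from the minimum at the reactant end of the path, by 3.8 kcal/mol. The remaining level returns a barrier in electronic energy above the minimum at the reactant end of the path at ωB97M-V/def2-TZVP//B3LYP-D3(BJ)/def2-SVP in the gas phase that comes to 42.7 kcal/mol, along with a reaction energy of 22.2 kcal/mol in electronic energy between the minima at the two ends of the path at ωB97M-V/def2-TZVP//B3LYP-D3(BJ)/def2-SVP in the gas phase. And the shift? In electronic energy in the gas phase, the change from B3LYP-D3(BJ)/def2-SVP to ωB97M-V/def2-TZVP//B3LYP-D3(BJ)/def2-SVP raises the barrier, counted from the minimum at the reactant end of the path, by 2.4 kcal/mol.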